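A: Start with what is drawn: `C1CC1C[C:5](CC1CC1)=[O+:6][O-:9]>>C1CC1C[C:5]1(CC2CC2)[O:9][O:6]1`. C5 carries two cyclopropylmethyl groups and a double bond to O6, which bears the formal plus charge. O9 hangs on O6 and bears the formal minus charge.

B: Which bonds change, then?

A: C5-O9 forms, and C5-O6 drops to a single bond. The product holds a three-membered ring of one carbon and two oxygens, and both cyclopropylmethyl groups stay on that carbon as drawn.

As drawn, from left to right, this step is a closure of a carbonyl oxide to a dioxirane.

B: Where do the structures come from?

A: The saddle point and the minima on both sides were optimised at B3LYP-D3(BJ)/def2-SVP in gas phase. Every other level here is a single point on those geometries.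

B: Then two questions are open. How high is the barrier at the geometry's own level, and how far does the number differ from level to level?

A: Barriers are counted from the reactant at its lowest located minimum; unless something else is named they are given in electronic energy, in the gas phase, at B3LYP-D3(BJ)/def2-SVP. The calculation gives a 23.1 kcal/mol barrier in electronic energy above the reactant at its lowest located minimum at B3LYP-D3(BJ)/def2-SVP in the gas phase. Beside it stands a -19.3 kcal/mol reaction energy in electronic energy between the separate, relaxed molecules of the two sides at B3LYP-D3(BJ)/def2-SVP in the gas phase.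

B: Take B3LYP-D3(BJ)/6-31G(d) next. What comes out there?

A: On the same geometries the calculation yields a 21.9 kcal/mol barrier in electronic energy above the reactant at its lowest located minimum at B3LYP-D3(BJ)/6-31G(d)//B3LYP-D3(BJ)/def2-SVP in the gas phase. For the two sides it has a -20.0 kcal/mol reaction energy in electronic energy between the separate, relaxed molecules of the two sides at B3LYP-D3(BJ)/6-31G(d)//B3LYP-D3(BJ)/def2-SVP in the gas phase. In electronic energy in the gas phase, the change from B3LYP-D3(BJ)/def2-SVP to B3LYP-D3(BJ)/6-31G(d)//B3LYP-D3(BJ)/def2-SVP lowers the barrier, counted from the reactant at its lowest located minimum, by 1.2 kcal/mol.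

B: Now ωB97X-D/def2-SVP and ωB97X-D/def2-TZVP, one basis set after the other.

A: The first of this pair comes to a 23.9 kcal/mol barrier in electronic energy above the reactant at its lowest located minimum at ωB97X-D/def2-SVP//B3LYP-D3(BJ)/def2-SVP in the gas phase, paired with a -23.8 kcal/mol reaction energy in electronic energy between the separate, relaxed molecules of the two sides at ωB97X-D/def2-SVP//B3LYP-D3(BJ)/def2-SVP in the gas phase. In electronic energy in the gas phase, the change from B3LYP-D3(BJ)/def2-SVP to ωB97X-D/def2-SVP//B3LYP-D3(BJ)/def2-SVP moves the barrier, counted from the reactant at its lowest located minimum, by 0.8 kcal/mol, which counts as about the same. The second of the pair has a 22.7 kcal/mol barrier in electronic energy above the reactant at its lowest located minimum at ωB97X-D/def2-TZVP//B3LYP-D3(BJ)/def2-SVP in the gas phase, paired with a -22.2 kcal/mol reaction energy in electronic energy between the separate, relaxed molecules of the two sides at ωB97X-D/def2-TZVP//B3LYP-D3(BJ)/def2-SVP in the gas phase. In electronic energy in the gas phase, the change from B3LYP-D3(BJ)/def2-SVP to ωB97X-D/def2-TZVP//B3LYP-D3(BJ)/def2-SVP moves the barrier, counted from the reactant at its lowest located minimum, by 0.4 kcal/mol, which counts as about the same.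

B: What about ωB97M-V/def2-TZVP?

A: On those geometries the calculation arrives at a 20.2 kcal/mol barrier in electronic energy above the reactant at its lowest located minimum at ωB97M-V/def2-TZVP//B3LYP-D3(BJ)/def2-SVP in the gas phase. The two sides stand at a -24.0 kcal/mol reaction energy in electronic energy between the separate, relaxed molecules of the two sides at ωB97M-V/def2-TZVP//B3LYP-D3(BJ)/def2-SVP in the gas phase. In electronic energy in the gas phase, the change from B3LYP-D3(BJ)/def2-SVP to ωB97M-V/def2-TZVP//B3LYP-D3(BJ)/def2-SVP lowers the barrier, counted from the reactant at its lowest located minimum, by 2.9 kcal/mol.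

B: That leaves M06-2X/6-311+G(d,p).

A: Here the saddle point lies at a 23.0 kcal/mol barrier in electronic energy above the reactant at its lowest located minimum at M06-2X/6-311+G(d,p)//B3LYP-D3(BJ)/def2-SVP in the gas phase. Its partner for the two sides is a -24.8 kcal/mol reaction energy in electronic energy between the separate, relaxed molecules of the two sides at M06-2X/6-311+G(d,p)//B3LYP-D3(BJ)/def2-SVP in the gas phase. In electronic energy in the gas phase, the change from B3LYP-D3(BJ)/def2-SVP to M06-2X/6-311+G(d,p)//B3LYP-D3(BJ)/def2-SVP moves the barrier, counted from the reactant at its lowest located minimum, by 0.1 kcal/mol, which counts as about the same.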